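`C/[CH:6]=[N+:5](/C)[O-:8].O=C1OC[CH:4]=[CH:3]1>>C[C@H:6]1[N:5](C)[O:8][C@@H:4]2COC(=O)[C@H:3]12`

`C=C/[CH:6]=[N+:5](/C)[O-:8].O=C1OC[CH:4]=[CH:3]1>>C=C[C@@H:6]1[N:5](C)[O:8][C@H:4]2COC(=O)[C@@H:3]12`

Each of the two reactions drawn here, read from left to right, is a 1,3-dipolar cycloaddition of a nitrone to an alkene.

The single change between the two structures is the group on C6: the methyl member carries a methyl group there, the vinyl member a vinyl group. In each nitrone, C6 bears that group and one hydrogen and is double-bonded to N5; N5 carries a methyl group and the oxygen O8, with a formal positive charge on N5 and a formal negative charge on O8. The alkene partner is the same molecule in both members: a five-membered unsaturated lactone whose ring double bond is C3-C4, with C3 joined to the carbonyl carbon and C4 joined to the ring methylene. Two bonds form: C6-C3 joins the nitrone carbon to the alkene carbon next to the carbonyl, and O8-C4 joins the nitrone oxygen to the other alkene carbon. C6-N5 drops to a single bond, as does C3-C4, and no bond is drawn as breaking. The varied group thus sits directly on an atom of a new bond. Each product is a neutral bicycle: a five-membered isoxazolidine ring of C6, N5, O8, C4 and C3, fused to the lactone along C3-C4. In the vinyl member's product, the vinyl group keeps its carbon-carbon double bond.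

A barrier means, for both members, the height above the separated molecules; no structure is optimised anew for either level: the geometries are those of B3LYP-D3(BJ)/def2-SVP; a gap is called only where it is larger than 1.0 kcal/mol; the numbers compared are electronic energies in the gas phase. Each member's transition state is the endo one; the exo paths are not compared here.

The methyl member's barrier stands at 4.9 kcal/mol and the vinyl member's at 7.4 kcal/mol at B3LYP-D3(BJ)/def2-SVP: the methyl member has the lower barrier, by 2.5 kcal/mol.

At B3LYP-D3(BJ)/def2-TZVP one finds a barrier of 11.5 kcal/mol for the methyl member and of 13.6 kcal/mol for the vinyl member; the methyl member's is the lower by 2.1 kcal/mol.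

Set against B3LYP-D3(BJ)/def2-SVP, B3LYP-D3(BJ)/def2-TZVP moves the methyl member's barrier by +6.6 kcal/mol and the vinyl member's by +6.2 kcal/mol; the gap, the vinyl member's barrier less the methyl member's, goes from +2.5 kcal/mol to +2.1 kcal/mol: a move of 0.4 kcal/mol.

Over 348 counted pairs, made of 443 reactions of this class, a single barrier moves by a median of 5.6 kcal/mol, the gap of a pair by a median of 0.5 kcal/mol, signs left aside; eight of ten gaps stay within 1.0 kcal/mol; of the 252 pairs with a called gap at B3LYP-D3(BJ)/def2-SVP the order is the same at B3LYP-D3(BJ)/def2-TZVP for 223, the other way round for 2 and too close to call for 27; this pair is one of those counted.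

With a further pair of the class in view, the gap at B3LYP-D3(BJ)/def2-SVP carries over to B3LYP-D3(BJ)/def2-TZVP as it is, within 1.0 kcal/mol in eight cases of ten; against a gap's 0.5 kcal/mol, a barrier's own median move is 5.6 kcal/mol: twice as much or more; none of these numbers says how accurate either level is.

With 0.4 kcal/mol, the move of this pair's gap lies within the allowance of 1.0 kcal/mol; the pair's order holds: the methyl member has the lower barrier at B3LYP-D3(BJ)/def2-SVP and at B3LYP-D3(BJ)/def2-TZVP.

How often such an estimate holds was counted on some computed cases of the class; for further cases it may hold less often.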